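What can be read off the drawings before any number is asked for? Partner A is `[CH2:2]=[N+:6](C)[N-:8]C(C)=O`, which bears C2, N6 and N8, and partner B is `[CH:1]#[C:5]C(F)(F)F`, which bears C1 and C5. In partner A the methylene carbon C2 is doubly bonded to the positively charged N6, which carries a methyl group, and N6 is joined to the negatively charged N8, which carries an acetyl group. In partner B the trifluoromethyl group stands on C5, while C1 bears only a hydrogen. The product is a five-membered ring. To reach it, C2-C5 forms and N8-C1 forms, C2-N6 drops to a single bond, and C5-C1 drops to a double bond.

Which of the new bonds would a reader of the drawings put in front? The forecaster mistook the carbon end of partner A for its strongest nucleophile, which in an azomethine imine like this one is the terminal nitrogen, N8. It thought that the acetyl group pulls density from N8, so that this nitrogen would engage only late. The forecaster therefore expected the carbon-carbon bond to be the more advanced and the closer contact at the saddle point. The forecaster argued that C2 must attack the substituted alkyne carbon, which it thought the less electrophilic one, and that this should raise the barrier.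

What has to be known now is the geometry. The optimised saddle point has C2-C5 at 2.37 Å and N8-C1 at 2.25 Å at the transition state. For the carbon-carbon contact, the forecast of 2.20 Å for C2-C5 was 0.17 Å too short. The forecast of 2.35 Å for N8-C1 was 0.10 Å too long, which counts as a hit.

Distances between unlike atom pairs are a doubtful yardstick, and bond orders are the next thing to ask for; here charges are IAO charges and bond orders are Wiberg bond orders in the IAO basis, at B3LYP-D3(BJ)/def2-SVP. In these terms C2-C5 stands at 21% of its change in bond order at the transition state, and N8-C1 stands at 21% of its change in bond order. On the question of which bond is in front, the blind forecast that C2-C5 would be further along than N8-C1 at the transition state does not hold: N8-C1 and C2-C5 are about equally far along at the transition state. As to where the saddle point lies, the transition state is early.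

Which partner hands over electrons? By the computed charges, partner A has given up 0.12 e of charge at the transition state.

How high is the climb? A convention is needed here: energies are given in electronic energy at ωB97M-V/def2-TZVP//B3LYP-D3(BJ)/def2-SVP in the gas phase, unless something else is named, and a barrier is counted from the complex of the two partners. The calculation finds a barrier in electronic energy above the complex of the two partners at ωB97M-V/def2-TZVP//B3LYP-D3(BJ)/def2-SVP in the gas phase that comes to 8.3 kcal/mol. Set against that number, the blind forecast of 18.0 kcal/mol for the barrier in electronic energy above the complex of the two partners at ωB97M-V/def2-TZVP//B3LYP-D3(BJ)/def2-SVP in the gas phase was 9.7 kcal/mol too high. And where does the step end? The path closes with a -67.5 kcal/mol reaction energy in electronic energy between the minima at the two ends of the path at ωB97M-V/def2-TZVP//B3LYP-D3(BJ)/def2-SVP in the gas phase.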